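Look at what sits on the reacting atoms before you look at anything else. Here is the bromo member as drawn: `Br[C:1]([CH:6]=[CH2:2])=[CH2:9].C/[N:5]=[CH:3]/c1ccncc1>>C[N:5]1[CH2:9][C:1](Br)=[CH:6][CH2:2][C@@H:3]1c1ccncc1`. The diene is `[CH2:2]=[CH:6][C:1](=[CH2:9])Br` and its partner is the imine `C/[N:5]=[CH:3]/c1ccncc1`. Which atoms carry what? C2 and C9 are the two methylene ends of the diene, and neither bears a group. C3 is the imine carbon and it bears the pyridine ring. N5 is the imine nitrogen and it bears a methyl group. The group that varies stands on C1, which lies next to C9 and two bonds from C2.

What must happen? Two bonds form, C2-C3 and C9-N5. The drawn product holds a ring of six atoms, `C[N:5]1[CH2:9][C:1](Br)=[CH:6][CH2:2][C@@H:3]1c1ccncc1`. Along the way C6-C1 rises to a double bond. C2-C6, C1-C9 and C3-N5 each drops to a single bond. Every member makes the same two new bonds.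

So what differs? Only the group on C1. Replace the bromine and you get the dienes of the trifluoromethyl, fluoro, formyl and methyl members: `[CH2:2]=[CH:6][C:1](=[CH2:9])C(F)(F)F`, `[CH2:2]=[CH:6][C:1](=[CH2:9])F`, `[CH2:2]=[CH:6][C:1](=[CH2:9])C=O` and `[CH2:2]=[CH:6][C:1](=[CH2:9])C`. The imine stays the same. You can sort the members by the atom bonded to C1. The bromo and fluoro members put a single halogen atom there. The trifluoromethyl, formyl and methyl members put a carbon there, and that carbon carries three fluorines, a doubly bonded oxygen and a hydrogen, or three hydrogens.

Which member should react most easily? The forecaster reasoned that a richer diene would meet this imine more readily. It reasoned that a poorer diene would be held back. The forecaster expected the methyl group to give the lowest barrier as a mild donor. The forecaster thought that the two halogens would land near the middle because their pull and their lone-pair donation should roughly offset. The bromo member should sit just below the fluoro member because fluorine was expected to drain the diene more. The formyl group was expected to deactivate the diene somewhat, and its conjugation should keep the diene organized enough to stay below the trifluoromethyl group. The forecaster expected the highest barrier from the trifluoromethyl group because it would be a strong acceptor with no compensating conjugation.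

Now to the energies: the level is ωB97M-V/def2-TZVP//B3LYP-D3(BJ)/def2-SVP in the gas phase, the energies are given in electronic energy and a barrier is counted from the separated molecules, unless something else is named. The members are compared by their endo transition states, and the exo ones are left out. The blind forecast that the barriers would rise in the order the methyl member, the bromo member, the fluoro member, the formyl member and the trifluoromethyl member does not hold: in rising order of the barrier in electronic energy above the separated molecules at ωB97M-V/def2-TZVP//B3LYP-D3(BJ)/def2-SVP in the gas phase: the formyl member, 14.3 kcal/mol; the trifluoromethyl member, 20.8 kcal/mol; the bromo member, 25.2 kcal/mol, and the methyl member, 26.1 kcal/mol, about the same; the fluoro member, 28.3 kcal/mol. Across the five members you are looking at a range of 14.0 kcal/mol between the lowest and the highest value of the barrier in electronic energy above the separated molecules at ωB97M-V/def2-TZVP//B3LYP-D3(BJ)/def2-SVP in the gas phase in the series.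

One convention comes in here: the bond orders are of Wiberg's kind, in the IAO basis and the charges are IAO charges, at B3LYP-D3(BJ)/def2-SVP. How far has the new bond C2-C3 come in each member? In rising order of the share of its change in bond order that C2-C3 has made at the transition state: the formyl member, 8%; the trifluoromethyl member, 17%; the bromo member, 27%; the methyl member, 33%, and the fluoro member, 35%, about the same. And what about C9-N5? C9-N5 has made 52% of its change in bond order at the transition state of the bromo member, and C9-N5 has made 56% of its change in bond order at the transition state of the trifluoromethyl member. For the remaining three, C9-N5 has made 49% of its change in bond order at the transition state of the fluoro member, C9-N5 has made 51% of its change in bond order at the transition state of the formyl member, and C9-N5 has made 49% of its change in bond order at the transition state of the methyl member. Now compare the two bonds inside a single structure: C9-N5 is further along than C2-C3 at the transition state of the bromo member; C9-N5 is further along than C2-C3 at the transition state of the formyl member; at the transition state of the trifluoromethyl member, C9-N5 is further along than C2-C3. Where along the path do these structures stand? The transition state of the bromo member is early, the transition state of the trifluoromethyl member is early, and the transition state of the formyl member is early. The transition state of the fluoro member is central, and the transition state of the methyl member is central.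

Does the share made by C2-C3 go along with the barrier?

Among the five members, in every pair that differs in both, the lower barrier in electronic energy above the separated molecules at ωB97M-V/def2-TZVP//B3LYP-D3(BJ)/def2-SVP in the gas phase goes with the smaller share of its change in bond order that C2-C3 has made at the transition state; in one further pair the barrier differs though that share does not.

Next comes the imine nitrogen, N5. Walk through the members and you meet a charge of -0.22 e on N5 at the transition state of the bromo member, a charge of -0.18 e on N5 at the transition state of the trifluoromethyl member and a charge of -0.24 e on N5 at the transition state of the fluoro member. The remaining two bring a charge of -0.16 e on N5 at the transition state of the formyl member and a charge of -0.24 e on N5 at the transition state of the methyl member.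

Does the charge on N5 go along with the barrier?

Among the five members, in every pair that differs in both, the lower barrier in electronic energy above the separated molecules at ωB97M-V/def2-TZVP//B3LYP-D3(BJ)/def2-SVP in the gas phase goes with the less negative charge on N5 at the transition state; in three further pairs the barrier differs though that charge does not.

Now the reaction energies. Begin with bromine on C1, where the calculation arrives at a reaction energy of -33.8 kcal/mol in electronic energy between the separate, relaxed molecules of the two sides at ωB97M-V/def2-TZVP//B3LYP-D3(BJ)/def2-SVP in the gas phase for the bromo member. Put the three fluorines of the trifluoromethyl group in its place and you read a reaction energy of -34.7 kcal/mol in electronic energy between the separate, relaxed molecules of the two sides at ωB97M-V/def2-TZVP//B3LYP-D3(BJ)/def2-SVP in the gas phase for the trifluoromethyl member. A lone fluorine on C1 brings a reaction energy of -32.0 kcal/mol in electronic energy between the separate, relaxed molecules of the two sides at ωB97M-V/def2-TZVP//B3LYP-D3(BJ)/def2-SVP in the gas phase for the fluoro member. The aldehyde carbon on C1 comes with a reaction energy of -37.1 kcal/mol in electronic energy between the separate, relaxed molecules of the two sides at ωB97M-V/def2-TZVP//B3LYP-D3(BJ)/def2-SVP in the gas phase for the formyl member. With the methyl group on C1 you have a reaction energy of -33.3 kcal/mol in electronic energy between the separate, relaxed molecules of the two sides at ωB97M-V/def2-TZVP//B3LYP-D3(BJ)/def2-SVP in the gas phase for the methyl member.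

Does the reaction energy go along with the barrier here?

Among the five members, in every pair that differs in both, the lower barrier in electronic energy above the separated molecules at ωB97M-V/def2-TZVP//B3LYP-D3(BJ)/def2-SVP in the gas phase goes with the lower reaction energy between the separate, relaxed molecules of the two sides; in one further pair the barrier differs though the reaction energy does not.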